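`CCCC(CCC)[S@@H+:6][SiH2-:4]>>CCCC(CCC)[S:6][SiH3:4]`

`CCC(CC)[S@@H+:6][SiH2-:4]>>CCC(CC)[S:6][SiH3:4]`

As drawn, from left to right, either reaction is a shift of a hydrogen from sulfur to silicon in the Lewis adduct of a silylene with a single thiol molecule, the second half of the insertion into the S-H bond, computed in the gas phase.

Same in both: a sulfur, S6, bonded to a silicon, Si4, and to one hydrogen, H6, with the positive charge drawn on S6 and the negative charge on Si4. Si4 also carries two hydrogens of its own. In the propyl member and the ethyl member alike, Si4-H6 forms and S6-H6 breaks. On the right of the arrow, S6 and Si4 are both drawn neutral. S6 is also bonded to a carbon that carries one hydrogen, and this is where the two differ. In the propyl member that carbon bears two propyl chains; in the ethyl member it bears two ethyl chains. The changed group therefore sits next to a reacting atom, on the carbon bonded to S6. Products: each member gives a neutral sulfide, with S6 between that carbon and Si4, and with three hydrogens on Si4, H6 among them.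

Each structure is the one optimised at B3LYP-D3(BJ)/def2-SVP, whatever the level of its energy; for either member a barrier is the height above the reactant at its lowest located minimum; the barriers are given in electronic energy, in the gas phase; gaps of 1.0 kcal/mol or less are left uncalled.

For the propyl member the barrier at M06-2X/def2-TZVP is 17.7 kcal/mol, for the ethyl member it is 19.0 kcal/mol: the two lie 1.3 kcal/mol apart, and the propyl member has the lower barrier.

At ωB97M-V/def2-TZVP the calculation gives 19.2 kcal/mol for the propyl member and 20.0 kcal/mol for the ethyl member; with 0.8 kcal/mol between the two, the barriers are too close to call.

From M06-2X/def2-TZVP to ωB97M-V/def2-TZVP the propyl member's barrier moves by +1.5 kcal/mol and the ethyl member's by +1.0 kcal/mol; with its sign, as the ethyl member's barrier less the propyl member's, the gap reads +1.3 kcal/mol and then +0.8 kcal/mol: a move of 0.5 kcal/mol.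

Among 123 counted pairs that 117 reactions of the class form, the median size of a barrier's move is 1.1 kcal/mol, that of a gap's move 0.1 kcal/mol; 0.3 kcal/mol or less is the move of eight gaps in ten; taken over the 61 pairs whose gap is called at M06-2X/def2-TZVP: the same order at ωB97M-V/def2-TZVP in 57, the other order in none, too close to call in 4; this pair is among those counted.

Should a further pair of this class come up, take the gap at M06-2X/def2-TZVP as the estimate of the gap at ωB97M-V/def2-TZVP, usually to within 0.3 kcal/mol; a barrier by itself moves by 1.1 kcal/mol in the median, at least twice as far as a gap (0.1 kcal/mol); these numbers leave aside how near either level comes to the truth.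

With 0.5 kcal/mol, the move of this pair's gap lies beyond the allowance of 0.3 kcal/mol; the order of the two is called at M06-2X/def2-TZVP and too close to call at ωB97M-V/def2-TZVP.

How often such an estimate holds was counted on some computed cases of the class; for further cases it may hold less often.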